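I begin with the two starting structures, one after the other. The first reaction starts from `CC(C)C(C)C[C:2](=O)[NH:12][CH3:3]`. The second reaction starts from `C[CH:10](C)[CH2:11][CH:9](O)[CH:1]=O`.

I read the first reaction's molecule now. It is a secondary amide. The carbonyl carbon is C2. The nitrogen is N12, and N12 carries one hydrogen and a methyl group. The methyl carbon is C3, and H3 is one of its hydrogens. On the other side of C2 sits a branched saturated chain: a methylene group, then a carbon with a methyl group on it, then an isopropyl end.

Now the second reaction's molecule. It is a hydroxy aldehyde. C1 is the aldehyde carbon. C9 is joined to C1 and carries the hydroxyl group. C11 is a methylene group joined to C9. C10 is joined to C11 and carries two methyl groups. I can walk along the labelled carbons in a row: C1, C9, C11, C10.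

Where does each molecule go? The first reaction in full is `CC(C)C(C)C[C:2](=O)[NH:12][CH3:3]>>CC(C)C(C)C[CH:2]=O.[NH:12]=[CH2:3]`. I take its bonds one at a time. C3-H3 breaks. C2-H3 forms. H3 has passed from the methyl carbon to the carbonyl carbon. N12-C2 breaks, and the amide link is gone. C3-N12 rises to a double bond. What stands at the end? C2 now bears the former H3, its oxygen and the chain, and that makes an aldehyde. N12 and C3 leave as a small imine. N12 keeps its own hydrogen. C3 keeps two hydrogens. The branched chain takes no part in any of it. The reacting atoms are C2, N12, C3 and H3, and they form a ring of four atoms at the saddle point.

The second reaction in full is `C[CH:10](C)[CH2:11][CH:9](O)[CH:1]=O>>O[CH:9]=[CH2:11].C[CH:10](C)[CH:1]=O`. Again I go bond by bond. C9-C1 breaks. C10-C1 forms. The aldehyde carbon C1 has moved from C9 over to C10, and it takes its oxygen and its hydrogen along. C10-C11 breaks. C9-C11 rises to a double bond. What stands at the end? C9 and C11 make an enol, and C9 keeps the hydroxyl group. C10, with its two methyl groups, now bears the aldehyde group on C1. The reacting atoms are C1, C9, C11 and C10, and they too form a ring of four atoms at the saddle point.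

I lay the two drawings next to each other. Each reaction has one bond that forms and two that break. Each has one further bond that rises to a double bond. Each ends with an aldehyde among its products. There the likeness stops. The aldehyde group of the first reaction is new, built on the former amide carbon. The aldehyde group of the second reaction is there from the start and only changes its neighbour. The ring of the first reaction holds two carbons, a nitrogen and a hydrogen. The ring of the second reaction holds four carbons. In the first reaction the hydrogens sit on the chain, on the methyl group and on the nitrogen. In the second reaction they sit on the methyl groups, on the carbons of the chain, on the aldehyde carbon and on the hydroxyl oxygen, and each one stays where it is drawn.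

I have an amide coming apart next to a hydroxy aldehyde coming apart, and in the first reaction a hydrogen is among the atoms whose bonds form or break, in the second reaction none is; both start from one molecule and end as more than one; the two are paired because their electronic barriers lie within 5.0 kcal/mol, their heavy atoms within three, they share no molecule and are not of one class.

Both drawings close on a fresh double bond between atoms that began singly bonded.

Each barrier is counted from the minimum at the reactant end of the path; all stand at ωB97M-V/def2-TZVP on geometries from B3LYP-D3(BJ)/def2-SVP in the gas phase.

Temperature 298.15 K; zero-point and thermal terms from a frequency calculation at B3LYP-D3(BJ)/def2-SVP.

From electronic energy to free energy, the first reaction's barrier in kcal/mol reads 91.6 (electronic energy), 87.5 (zero-point energy added), 87.2 (enthalpy), 88.2 (free energy, harmonic, 1 atm), 87.8 (free energy, low modes after Grimme, 1 M).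

From electronic energy to free energy, the second reaction's barrier in kcal/mol reads 90.8 (electronic energy), 88.3 (zero-point energy added), 88.1 (enthalpy), 89.0 (free energy, harmonic, 1 atm), 88.7 (free energy, low modes after Grimme, 1 M).

Moving the standard state from 1 atm to 1 M leaves both free-energy barriers as they are: in each reaction one species goes in and one saddle point comes out.

What is left of the last step once the standard state is set aside, -0.4 in the first reaction and -0.3 kcal/mol in the second, is the low modes' treatment after Grimme.

In electronic energy and in free energy (low modes after Grimme, 1 M) alike the two barriers lie within 1.0 kcal/mol of each other.

Zero-point energy changes the first reaction's barrier less the second's by -1.6, the step to enthalpy by -0.1, the step to free energy by +0.1 and the last step by -0.1 kcal/mol: -1.7 kcal/mol in all, from +0.8 kcal/mol in electronic energy to -0.9 kcal/mol in free energy (low modes after Grimme, 1 M); a plus raises the first reaction's barrier against the second's.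

The largest of the four parts is that of zero-point energy; in 81 of every 100 pairs of this kind (a hydrogen at the changing bonds in one reaction alone; both from one molecule to more than one) chosen as this one is, computed alike, in which one step leads at all, the same step leads.

Zero-point energy shifts the first reaction's barrier by -4.1 and the second reaction's by -2.5 kcal/mol; the lower of the two steps is the first reaction's.

C3-H3 breaks at the methyl group of the amide, on the carbon that hangs from N12.

Counted off the drawings, the first reaction has seventeen bonds to hydrogen at its start and the second twelve.

The first reaction has seventeen modes above 2,500 cm-1 in the reactant and sixteen at the saddle point; the second has twelve and twelve; in both the first count equals the number of bonds to hydrogen atoms; in the first reaction one bond to hydrogen breaks, C3-H3, and one such mode is missing at the saddle point; in the second reaction none breaks and none is missing.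

Of the two zero-point steps the modes above 2,500 cm-1 give -4.4 in the first reaction and +0.4 kcal/mol in the second, the lower in the first reaction; all other modes together give +0.3 in the first and -2.9 kcal/mol in the second.

In this pair, as in 82 of 100 of its kind, the lower zero-point step is that of the reaction with a hydrogen among the atoms whose bonds form or break; here every pair of the kind is counted, whichever step leads, and only the two zero-point steps are compared.

Stretches of bonds to hydrogen make up the modes above 2,500 cm-1; the first reaction's saddle point has one such stretch fewer than the reactant, that of the bond to hydrogen that breaks, and that stretch's zero-point energy comes off the barrier; all other modes together close again 3.2 kcal/mol of the gap of 4.8 kcal/mol that the modes above 2,500 cm-1 put between the two zero-point steps.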